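Faced with `c1c(OC)c(N/N=C(/C)c2[c:8]([O-:5])ccc3c2oc(=O)cc3C)ccc1.[CH3:1][Cl:3]>>c1(OC)ccccc1N/N=C(\c1[c:8](ccc2c1oc(=O)cc2C)[O:5][CH3:1])C.[Cl-:3]`, the forecaster pictured a backside attack of O5 on C1, with chloride leaving on the opposite side.

As drawn, the step is a halide displacement at carbon by an aryloxide.

As drawn, O5 sits on the ring carbon C8 and carries the formal negative charge, and C1 is the carbon of the methyl group bonded to Cl3. Two bonds change in the drawing: O5-C1 forms and C1-Cl3 breaks. In the product O5 carries the methyl group and Cl3 stands alone as chloride.

The forecaster reasoned that the oxygen would be a fairly weak nucleophile for a bare anion. It reasoned that the charge would spread into the ring and on into the lactone. It thought the hydrazone beside the oxygen could take up charge as well. The forecaster concluded that the electronic barrier should sit slightly above the separated molecules. It assumed that bringing two molecules together would add an entropy cost on top. Those two terms should make up the free energy barrier.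

For the geometry, the forecaster reasoned that the spread-out charge would reduce the driving force. It expected a moderately early transition state from this, a mistaken inference, since less driving force makes a transition state later, not earlier. It expected C1-Cl3 to be stretched there, with O5-C1 clearly longer than its final length.

Time to look at the calculation. The source of structures and energies is a neural network potential, OrbMol v2. Throughout, energies are gas-phase free energy (low modes treated after Grimme, 1 atm and 298 K), measured from the separate molecules, except where stated.

How high is the climb? It comes out as a barrier of 22.0 kcal/mol. The blind guess of 16.0 kcal/mol for the barrier was 6.0 kcal/mol too low. The path was traced from a single initial conformer.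

Next, the bonds at the transition state. The charges and the Wiberg bond orders come from GFN2-xTB. The computed structure has a C1-Cl3 bond order of 0.50 at the saddle point and an O5-C1 bond order of 0.38. The link between the ring and its oxygen appears as a C8-O5 bond order of 1.33. Across the two partners, the substrate has given up charge at the transition state, and the chloromethane has taken up charge at the transition state.

Now the distances. The chloromethane on the left of the reaction has C1-Cl3 at 1.80 Å at the path's start, and the saddle point has C1-Cl3 at 2.26 Å at the saddle. The guess of 2.11 Å for C1-Cl3 came out 0.15 Å too short. On the oxygen side, the product has an O5-C1 separation of 1.43 Å at the product end, and the saddle point has O5-C1 of length 1.98 Å at the saddle. The forecast of 1.97 Å for O5-C1 lay 0.01 Å too short. The potential was fitted to ωB97M-V with def2-TZVPD.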